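Question: for the step `N#CC[N:5]=[N+:7]=[N-:8].Clc1cccc(C[C:1]#[CH:4])c1>>N#CC[n:5]1[n:7][n:8][cH:4][c:1]1Cc1cccc(Cl)c1`, what does the transition state look like and how high is the barrier?

The forecaster could see the structures, the bonds that change, the level, the medium and what was asked; it could see no number of the calculation. As drawn, from left to right, this step is a 1,3-dipolar cycloaddition of an azide to an alkyne. Partner A is `N#CC[N:5]=[N+:7]=[N-:8]`, which bears N5, N7 and N8, and partner B is `[CH:4]#[C:1]Cc1cccc(Cl)c1`, which bears C1 and C4.

The drawing shows the following. N5 carries the cyanomethyl group, N7 stands in the middle of the azide chain, and N8 is its free end. C1 carries the chlorobenzyl group, and C4 is the terminal carbon with its hydrogen. Two bonds form, N5-C1 and N8-C4. The product holds a five-membered ring of three nitrogens and two carbons, with the cyanomethyl group and the chlorobenzyl group on neighbouring ring atoms.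

The forecaster reasoned that the cyano group should pull electron density from the azide. It thought that the chlorinated benzylic substituent on the alkyne should be essentially neutral. The forecaster concluded that the partners should form no strong pairing of donor and acceptor. It reasoned that a barrier counted as a free energy should also carry the entropic cost of fixing two partners in place. The forecaster expected N5-C1 to stay longer because that bond links the two substituted ends. It reasoned that N8-C4 could approach more closely because that bond links the two unsubstituted ends. The forecaster thought that both forming bonds should still stand short of their final lengths, and it judged that the transition state should be central and neither early nor late.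

Now to the calculation, starting with the geometry. In the calculation the path runs in one stage, and the saddle point has a single imaginary frequency of 405i cm-1. The optimised structure there has an N5-C1 distance of 2.26 Å at the transition state. The forecast of 2.30 Å for N5-C1 was 0.04 Å too long, which counts as a hit. The other new bond comes out with an N8-C4 distance of 2.11 Å. The forecast of 2.18 Å for N8-C4 was 0.07 Å too long, which counts as a hit. At the end of the path the ring has an N5-C1 distance of 1.37 Å at the product end of the path and an N8-C4 distance of 1.36 Å.

The next question is how far the electrons have moved at the saddle point. Here charges are IAO charges and bond orders are Wiberg bond orders in the IAO basis, at B3LYP-D3(BJ)/def2-SVP. The new bonds stand at a bond order of 0.23 for N5-C1 at the transition state and a bond order of 0.33 for N8-C4. Inside the azide chain and the triple bond, the same structure holds a bond order of 1.46 for N5-N7, a bond order of 2.08 for N7-N8 and a bond order of 2.53 for C1-C4. On the azide side, N5 carries -0.28 e on N5 at the reactant end of the path and then -0.23 e on N5 at the transition state. On the alkyne side, C1 carries -0.03 e on C1 at the reactant end of the path and then 0.02 e on C1 at the transition state. Measured along the way to the ring, N5-C1 has covered 19% of the way to its product bond order, and N8-C4 has covered 25% of the way to its product bond order. The two new bonds share a synchronicity of 0.87 at the transition state. On average the two forming bonds stand at 22% of their change in bond order at the transition state. The blind forecast that the transition state would be central does not hold: this is an early transition state.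

Turning to the frontier orbitals, partner A has the HOMO of partner A at -7.9 eV at B3LYP-D3(BJ)/def2-SVP and the LUMO of partner A at -1.6 eV at B3LYP-D3(BJ)/def2-SVP. Partner B has the HOMO of partner B at -6.7 eV at B3LYP-D3(BJ)/def2-SVP and the LUMO of partner B at -0.6 eV at B3LYP-D3(BJ)/def2-SVP. The gap from the HOMO of partner B to the LUMO of partner A at B3LYP-D3(BJ)/def2-SVP, 5.2 eV, is smaller than the gap from the HOMO of partner A to the LUMO of partner B at B3LYP-D3(BJ)/def2-SVP, 7.2 eV.

That leaves the energies, and for these the setting, unless another is named: free energy (low modes after Grimme, 1 atm), ωB97M-V/def2-TZVP//B3LYP-D3(BJ)/def2-SVP, the gas phase, with a barrier measured from the complex of the two partners. Bending each partner into its shape at the saddle point has its price: the electronic distortion energy of partner B at B3LYP-D3(BJ)/def2-SVP in the gas phase, 7.6 kcal/mol, is smaller than that of partner A, 20.8 kcal/mol. In the split into distortion and interaction, the 20.8 kcal/mol of electronic energy to distort partner A, the 7.6 kcal/mol of electronic energy to distort partner B and the electronic interaction energy of -19.1 kcal/mol between them add up to the barrier of 9.3 kcal/mol in electronic energy above the separated molecules at B3LYP-D3(BJ)/def2-SVP in the gas phase. Across the whole path the calculation places a -62.6 kcal/mol reaction energy in free energy (low modes after Grimme, 1 atm) between the minima at the two ends of the path at ωB97M-V/def2-TZVP//B3LYP-D3(BJ)/def2-SVP in the gas phase. For the step itself, the answer to the question is a barrier that comes to 24.5 kcal/mol in free energy (low modes after Grimme, 1 atm) above the complex of the two partners at ωB97M-V/def2-TZVP//B3LYP-D3(BJ)/def2-SVP in the gas phase. The blind forecast of 29.0 kcal/mol for the barrier in free energy (low modes after Grimme, 1 atm) above the complex of the two partners at ωB97M-V/def2-TZVP//B3LYP-D3(BJ)/def2-SVP in the gas phase was 4.5 kcal/mol too high.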